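Start with the reactant, `COC(OC)[C@@H]1C[C@H:4]2[CH:7]=[N:3][C@:9]1(C)[N:2]=[N:6]2`, and read off what sits on its reacting atoms. What does C9 carry? A methyl group, and no hydrogen. Its three ring neighbours are N2, N3 and a ring carbon that bears one hydrogen and the dimethoxymethyl group. That group stands next to C9, and its two methoxy groups sit on a carbon outside the ring system. And C4? It carries one hydrogen and no other substituent. Its ring neighbours are N6, C7 and a methylene carbon, and that methylene links C4 to the carbon with the dimethoxymethyl group. C7 bears one hydrogen as well, while N2, N3 and N6 bear none.

How is the skeleton built? C4 and C9 are the two bridgeheads, and three bridges of two atoms each join them: the doubly bonded pair N2 and N6, the doubly bonded pair C7 and N3, and the saturated pair made of the methylene and the substituted carbon.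

What stands at the other end? The products are `COC(OC)[C@@H]1C[CH:4]=[CH:7][N:3]=[C:9]1C` and `[N:6]#[N:2]`. The first is a six-membered ring with one nitrogen in it, and it keeps the methyl group, the methylene and the dimethoxymethyl group. The second is dinitrogen.

As drawn, from left to right, this step is a retro-Diels-Alder loss of dinitrogen from the bicyclic adduct of an azine and an alkene.

Now go through the bonds. Which ones break? C9-N2 and N6-C4, two bonds, and they are the ones that tie the nitrogen pair to the bridgeheads. The drawing shows no new bond between atoms that were unbonded in the reactant. N2-N6 rises to a triple bond, and that pair leaves as dinitrogen. Now walk along the chain that stays behind, from C4 through C7 and N3 to C9. C4-C7 rises to a double bond. C7-N3 drops to a single bond. C9-N3 rises to a double bond. The methyl group ends up on a carbon doubly bonded to N3, the neighbouring ring carbon still carries the dimethoxymethyl group, and C4 and C7 keep one hydrogen each.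

How far have the two breaking bonds come at the saddle point, and where does this step stand among its like?

At B3LYP-D3(BJ)/def2-SVP in the gas phase: electronic energies, counted from the minimum at the reactant end of the path; a bond's progress is the share made of its change in Wiberg bond order between the path's two ends.

7.2 kcal/mol up to the saddle point, -34.2 kcal/mol from end to end of the path.

The saddle point has C9-N2 at 1.81 Å (bond order 0.57) and N6-C4 at 1.84 Å (bond order 0.57).

On the mean the two breaking bonds have come 38% of their way at the saddle point; the 376 steps of its class computed alike show a median of 39%, eight of ten between 36% and 42%: this step lies inside that span.

Up to a reaction energy of -35.3 kcal/mol, their median, these steps make up the more downhill half, with saddle points at a median of 38%; the other half at 39%: within a point of each other: in this class the two halves do not part; this step is of the less downhill half.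

Three classes computed alike, in the order of their median reaction energies, each with that median and with the median of how far the bonds have come at its saddle points: this step's own class, 376 steps: -35.3 kcal/mol, 39%; 375 steps of the kind a Diels-Alder reaction of a 2-pyrone with an alkyne: -32.2 kcal/mol, 33%; 78 steps of the kind a [2,3]-sigmatropic rearrangement of a propargylic sulfenate to an allenyl sulfoxide: +4.1 kcal/mol, 50%.

Within 3 points of the median of this step's class: there lie eight of ten or more of its steps, and so much a next step of the class has to allow for. At the more reliable ωB97M-V/def2-TZVP the median reaction energy for the [2,3]-sigmatropic rearrangement of a propargylic sulfenate to an allenyl sulfoxide would be about -4 kcal/mol in place of +4.1 kcal/mol, so over half of the steps counted for it are downhill, not uphill.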